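The forecaster worked from the drawings alone: the structures, the bonds that change, the level and the medium. It saw no energy, no length and no bond order of the calculation. Everything it could use stands in the reaction as drawn, `FC(F)(F)c1cccc([C:1]#[N+:7][O-:4])c1.N#C[C:5]#[C:6]C#N>>N#C[c:5]1[c:1](-c2cccc(C(F)(F)F)c2)[n:7][o:4][c:6]1C#N`.

As drawn, from left to right, this step is a 1,3-dipolar cycloaddition of a nitrile oxide to an alkyne. Partner A is `[O-:4][N+:7]#[C:1]c1cccc(C(F)(F)F)c1`, which bears C1, O4 and N7, and partner B is `N#C[C:5]#[C:6]C#N`, which bears C5 and C6. In partner A, C1 is joined to N7 and N7 to O4, and C1 also carries a benzene ring with the trifluoromethyl group meta to C1. In partner B, C5 and C6 are joined by a triple bond, and each carries a cyano group. C1-C5 and O4-C6 form, and C1, N7, O4, C6 and C5 then make up a ring of five atoms.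

The forecaster judged partner B strongly electron-poor because of its two cyano groups. It reasoned that the occupied orbital of the dipole would donate into the empty orbital of partner B, and that this should bring the barrier down. The forecaster assumed that bending the two linear partners toward the ring geometry would need small distortion. The forecaster inferred a figure for the barrier above the complex from these two arguments.

To the forecaster the two ends of partner B were electronically equivalent, so any difference between the forming bonds should come from the dipole. The forecaster mistakenly reasoned that the carbon end of the dipole had the larger orbital coefficient and that its oxygen end was less nucleophilic; in a nitrile oxide the oxygen is the more nucleophilic end, with the larger coefficient in the highest occupied orbital. On this reasoning C1-C5 should be the shorter forming bond at the transition state, and O4-C6 should be the longer one. The forecaster argued that the step would be highly exothermic, so the transition state should lie early.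

What follows is electronic energy at ωB97M-V/def2-TZVP on geometries from B3LYP-D3(BJ)/def2-SVP in the gas phase, with each barrier counted from the complex of the two partners, wherever nothing else is named. The calculation gives a 15.1 kcal/mol barrier at ωB97M-V/def2-TZVP//B3LYP-D3(BJ)/def2-SVP in the gas phase, in electronic energy, above the complex of the two partners. The blind forecast of 12.0 kcal/mol for the barrier in electronic energy above the complex of the two partners at ωB97M-V/def2-TZVP//B3LYP-D3(BJ)/def2-SVP in the gas phase lies 3.1 kcal/mol under the calculated value.

The optimised saddle point has a single imaginary frequency of 403i cm-1. Its geometry comes next. The new carbon-carbon contact appears with C1-C5 measuring 2.24 Å at the transition state. The forecast of 2.20 Å for C1-C5 is 0.04 Å shorter than the calculated value and counts as a hit. The other forming bond appears with O4-C6 measuring 2.18 Å. The forecast of 2.40 Å for O4-C6 is 0.22 Å longer than the calculated value. The guess that C1-C5 would be the shorter forming bond at the transition state does not hold: O4-C6 is the shorter one. The path ends with C1-C5 measuring 1.45 Å at the product end of the path and O4-C6 measuring 1.34 Å.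

The path has a single stage. C1-C5 makes up 64% of the stretching of the two forming bonds in the imaginary mode, and O4-C6 makes up 36% of the stretching of the two forming bonds in the imaginary mode. The step as a whole carries a -77.9 kcal/mol reaction energy at ωB97M-V/def2-TZVP//B3LYP-D3(BJ)/def2-SVP in the gas phase, in electronic energy, between the minima at the two ends of the path.

Charge comes next. By bond order is meant the Wiberg bond order in the IAO basis, by charge the IAO charge, at B3LYP-D3(BJ)/def2-SVP. Partner A has given up 0.15 e of charge at the transition state, and partner B has taken up 0.15 e of charge at the transition state. The terminal oxygen atom starts from a charge of -0.35 e on O4 at the reactant end of the path and reaches a charge of -0.26 e on O4 at the transition state.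

How far have the bonds come at the saddle point? The bond order of C1-C5 at the transition state, 0.25, and that of O4-C6, 0.24, are about the same. C1-C5 has made 21% of its change in bond order at the transition state, and O4-C6 has made 20% of its change in bond order. Among the bonds that the partners bring with them, the structure has an N7-O4 bond order of 1.43, a C1-N7 bond order of 2.10 and a C5-C6 bond order of 2.27. The pair of forming bonds stands at a synchronicity of 0.98 at the transition state. The two forming bonds have made 21% of their change in bond order on average at the transition state. The blind forecast that the transition state would be early holds: the transition state is early.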